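Look at the groups on the reacting atoms as you read this reaction: `CC[C:2]#[N+:1][N-:6]C.CCC[C:9]#[N:3]>>CCC[c:9]1[n:6](C)[n:1][c:2](CC)[n:3]1`. As drawn, from left to right, this step is a 1,3-dipolar cycloaddition of a nitrile imine to a cyano group. What sits on the two ends of the nitrile imine `CC[C:2]#[N+:1][N-:6]C`? An ethyl group stands on C2, and a methyl group stands on N6. Between those two atoms lies N1, joined to C2 by a triple bond and to N6 by a single bond. N1 carries the formal plus charge, and N6 the formal minus charge. And the partner, `CCC[C:9]#[N:3]`? Its cyano carbon C9 bears a propyl group and is joined by a triple bond to N3, which bears no group at all. Which end bonds to which? C2, with its ethyl group, takes the cyano nitrogen: C2-N3 forms. N6, with its methyl group, takes the cyano carbon: N6-C9 forms. What do you get? The product `CCC[c:9]1[n:3][c:2](CC)[n:1][n:6]1C` is a five-membered ring of C9, N6, N1, C2 and N3, with no formal charge on any atom. You can see that C2-N1 and N3-C9, drawn triple in the reactants, are ring bonds in the product. As its zero a barrier has the separated molecules; the level is B3LYP-D3(BJ)/def2-SVP throughout, and the kind of energy is electronic; every structure stays as optimised in the gas phase; a solvent model changes the energy alone. For this step a barrier of 3.7 kcal/mol in the gas phase stands beside one of 8.0 kcal/mol in a conductor-like polarizable continuum model of acetonitrile, a shift of +4.3 kcal/mol with the change of medium. Among the steps counted for the class, 48 in all, the median shift of the barrier is +3.7 kcal/mol; eight of ten lie between +2.2 kcal/mol and +4.7 kcal/mol; this step, itself counted, lies within that span. With a further step of the class in view, add 3.7 kcal/mol to its barrier in the gas phase to estimate the one in the conductor-like model of acetonitrile, plus or minus 1.5 kcal/mol, the farthest that the span runs from its median; such a margin leaves the continuum model's own error aside. This step's barrier by the rule is 3.7 kcal/mol plus 3.7 kcal/mol, which is 7.4 kcal/mol, beside 8.0 kcal/mol computed in the conductor-like model of acetonitrile, so that 0.6 kcal/mol lies between the two, inside the margin; had nothing been added, 4.3 kcal/mol would lie between the two.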